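Look at the drawn reactant, `O=[C:2](/[CH:5]=[CH:8]/O)[CH3:9]`, and ask what sits on the reacting atoms. C2 is a carbonyl carbon that bears the methyl group C9 and is bonded to C5. C5 is double-bonded to C8, and C8 bears a hydroxyl group. Now the product, `O=[C:2]=[CH:5][CH:8](O)[CH3:9]`. What has changed? The methyl group stands on C8, so C9-C8 forms and C9-C2 breaks. C2-C5 rises to a double bond, and C8-C5 drops to a single bond. At the saddle point the reacting atoms C2, C5, C8 and C9 make a ring of four atoms.

What would you expect with no computer at hand? The forecaster reasoned that a methyl group is a poor migrating group, having no lone pair and only one directional orbital to bridge with. It thought that an in-plane orbital on C2 would ease the shift somewhat. It reasoned that the hydroxyl group would make C8 a poorer acceptor for the methyl group. The forecaster judged the product to lie above the reactant and expected a high barrier. The forecaster inferred a late transition state with both partial bonds long. It expected C9-C2 to be the longer of the two, and it expected that breaking would have gone further than forming.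

The RGD1 data set reports no path followed from this saddle point at a DFT level; it assigned the saddle point to this reaction with a trained classifier. The saddle point and the energies are the set's: electronic energies at B3LYP-D3/TZVP in the gas phase, each side as the set optimised it. Ours, at B3LYP-D3(BJ)/def2-SVP on the set's geometries, are the bond orders (Wiberg, IAO basis) and the IAO charges.

How long are the two partial bonds? In the optimised saddle point C9-C2 at the transition state, 2.07 Å, is shorter than C9-C8, 2.21 Å. So the guess that C9-C2 would be the longer of the two did not hold. For the forming bond, the blind forecast of 2.05 Å for C9-C8 at the transition state came out 0.16 Å too short. The forecast of 2.15 Å for C9-C2 came out 0.08 Å too long, which counts as a hit. How far has each bond come? In bond-order terms C9-C8 stands at 36% of its change in bond order, and C9-C2 stands at 58% of its change in bond order. On the comparison of these two bonds: the blind forecast that C9-C2 would be further along than C9-C8 at the transition state has the numbers leaning in its favour: they put C9-C2 ahead, though not by enough on every measure for a firm call. Which side does the saddle point look like? By the calculation's measure on average the two forming and breaking bonds stand at 47% of their change in bond order at the transition state, and this is a central transition state.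

Only now the energies. How high is the climb? The calculation gives a barrier above the reactant that comes to 76.1 kcal/mol. As to that height, the blind forecast of 83.0 kcal/mol for the barrier came out 6.9 kcal/mol too high. Setting the two sides against each other, you find a reaction energy that comes to 12.0 kcal/mol. The way back has a 64.1 kcal/mol reverse barrier above the product.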